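What did the forecaster have to go on? It had the two drawn structures, the reactant `C=[C:4]1C/[C:8]1=[C:2](\N)[OH:1]` and the product `C=[C:4](C[C:8]#[C:2]N)[OH:1]`, the list of bonds that change, and the name of the method. It had no geometry of the saddle point and no energy.

What can anyone read off the drawings? In the reactant C4 and C8 are two corners of a three-membered ring, C4 carries an exocyclic methylene group, and C8 is doubly bonded to C2, which bears the amino group and the hydroxyl oxygen O1. In the product the ring is gone, O1 sits on C4, and C8 and C2 share a triple bond. C4-O1 forms, C8-C4 breaks and C2-O1 breaks. The reacting atoms O1, C2, C8 and C4 make up a ring of four atoms at the transition state.

How did the forecaster get from there to its guesses? The forecaster reasoned that the amino group would weaken the hold of C2 on the departing oxygen. It reasoned that the methylene group would let C4 accept that oxygen, and that opening the small ring would supply a driving force. The forecaster judged a four-centred arrangement with a migrating oxygen to be awkward, so it expected the barrier to be high. It expected the ring opening to keep that barrier below what an analogue without the small ring would need. The forecaster pictured both breaking bonds as long but not gone at the transition state. It thought that bond making and bond breaking would be balanced, so the transition state should lie centrally between the two sides.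

What has to be known to test the geometry? The lengths at the saddle point, where the calculation gives C4-O1 at 2.03 Å and C8-C4 at 2.36 Å and C2-O1 at 1.45 Å at the transition state. What has to be known to say how far each bond has changed? A definition comes in here: bond orders are Wiberg bond orders in the IAO basis and charges are IAO charges, at B3LYP-D3(BJ)/def2-SVP on the data set's geometries. On the bond between the two ring carbons: C8-C4 has made 69% of its change in bond order at the transition state. On the two bonds to oxygen: C4-O1 has made 25% of its change in bond order, and C2-O1 has made 23% of its change in bond order. On the average over the three: the three forming and breaking bonds have made 39% of their change in bond order on average. The calculation also gives a C2-C8 bond order of 1.85.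

How high is the saddle point? A convention is needed for that: the level is B3LYP-D3/TZVP in the gas phase and the energies are given in electronic energy, unless something else is named; a barrier is counted from the reactant as the data set optimised it on its own. Bond orders and charges are ours, at B3LYP-D3(BJ)/def2-SVP on the geometries of the RGD1 data set; the energies are that set's own, at B3LYP-D3/TZVP; the set assigned the saddle point to this reaction with a trained classifier, and it reports no path followed from it at a DFT level. The calculation gives a 78.7 kcal/mol barrier in electronic energy at B3LYP-D3/TZVP in the gas phase (above the reactant as the data set optimised it on its own). Between the two sides it gives a reaction energy of -5.2 kcal/mol in electronic energy at B3LYP-D3/TZVP in the gas phase (between the molecules of the two sides, each as the data set optimised it on its own). For the way back it gives an 83.9 kcal/mol reverse barrier in electronic energy at B3LYP-D3/TZVP in the gas phase (above the product as the data set optimised it on its own).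

Now the verdicts, item by item. On the ring bond: the blind forecast of 2.00 Å for C8-C4 at the transition state was 0.36 Å too short. On the carbon-oxygen bond that breaks: the forecast of 1.90 Å for C2-O1 was 0.45 Å too long. On the position of the saddle point: the blind forecast that the transition state would be central does not hold: this is an early transition state. On the height: the blind forecast of 39.0 kcal/mol for the barrier in electronic energy at B3LYP-D3/TZVP in the gas phase (above the reactant as the data set optimised it on its own) was 39.7 kcal/mol too low.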